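Take a look at this step: `COC/[C:7](C)=[S+:8]/[O-:2].FC(F)(F)[C:6]#[CH:3]>>COC[C@@:7]1(C)[S:8][O:2][CH:3]=[C:6]1C(F)(F)F`. The forecaster reasoned at once, probably mistakenly, that the methyl and methoxymethyl groups on C7 would make that carbon nucleophilic; the likelier nucleophilic end is the oxygen O2. It reasoned that the trifluoromethyl group on C6 would make the alkyne a good electrophile, and, probably mistakenly, that C6 would carry the larger coefficient of its empty orbital, which such a group usually puts on the far carbon, C3.

Before you follow that line any further, read the drawing with me. As drawn, from left to right, this step is a 1,3-dipolar cycloaddition of a sulfine (a thiocarbonyl oxide) to an alkyne. Partner A is `COC/[C:7](C)=[S+:8]/[O-:2]`, which bears O2, C7 and S8, and partner B is `[CH:3]#[C:6]C(F)(F)F`, which bears C3 and C6. What has to happen? C7 and C6 form a new bond, and O2 and C3 form a new bond. That closes a five-membered ring of C7, S8, O2, C3 and C6. The C7-S8 double bond drops to a single bond, and the C6-C3 triple bond drops to a double bond. S8 and O2 stay neighbours in the ring.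

Now back to the forecaster. Which new bond should be ahead at the transition state? The forecaster expected C7-C6 to be considerably more advanced than O2-C3. It reasoned that the anionic oxygen would be reluctant to give up its charge until the carbon bond was well formed. That should leave C7-C6 short at the transition state and O2-C3 long. How high should the barrier be? The forecaster argued that the polarity match of the two partners would lower the barrier, and that the new tetrahedral centre at C7 would add some cost. And the overall look of the transition state? The forecaster concluded that it would be central in its geometry.

So you turn to the calculation. The path runs in one stage. The saddle point carries a single imaginary frequency of 423i cm-1. How long is the carbon-carbon contact there? The optimised structure has C7-C6 at 2.37 Å at the transition state. The forecast of 2.15 Å for C7-C6 was 0.22 Å too short. And the contact on the oxygen side? The same structure has O2-C3 at 2.00 Å. The forecast of 2.45 Å for O2-C3 was 0.45 Å too long. Where do these two bonds end up? The path closes with C7-C6 at 1.53 Å at the product end of the path and O2-C3 at 1.34 Å. Now look at the motion across the saddle point: of the stretching of the two forming bonds in the imaginary mode, C7-C6 makes up 41%.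

Lengths are one scale, and bond orders are another: bond orders are Wiberg bond orders in the IAO basis and charges are IAO charges, at B3LYP-D3(BJ)/def2-SVP. The saddle point has C7-C6 with a bond order of 0.27 at the transition state and O2-C3 with a bond order of 0.37. The three remaining bonds on your list show C7-S8 with a bond order of 1.35, C6-C3 with a bond order of 2.45 and S8-O2 with a bond order of 1.13. How far have the two new bonds come? C7-C6 has made 28% of its change in bond order, and O2-C3 has made 32% of its change in bond order. The two forming bonds have made 30% of their change in bond order on average, with a synchronicity of 0.93 at the transition state. At the transition state, O2-C3 and C7-C6 are about equally far along. The forecast that C7-C6 would be considerably more advanced than O2-C3 does not hold. Concerning the look of the whole structure, the blind forecast that the transition state would be central does not hold: this is an early transition state. What about charge passing between the two molecules? Partner A has given up 0.08 e of charge at the transition state, and partner B has taken up 0.08 e of charge at the transition state.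

That leaves the energies, and you need their convention: unless something else is named, an energy here is an electronic energy at ωB97M-V/def2-TZVP on geometries from B3LYP-D3(BJ)/def2-SVP in the gas phase, and a barrier is counted from the separated molecules. What does the whole step release? The step comes with a reaction energy of -58.0 kcal/mol in electronic energy between the separate, relaxed molecules of the two sides at ωB97M-V/def2-TZVP//B3LYP-D3(BJ)/def2-SVP in the gas phase. What does it cost to bend the two molecules into shape? The electronic distortion energy of partner A at B3LYP-D3(BJ)/def2-SVP in the gas phase, 13.1 kcal/mol, is larger than that of partner B, 11.8 kcal/mol. The 13.1 kcal/mol of electronic energy to distort partner A, the 11.8 kcal/mol of electronic energy to distort partner B and the electronic interaction energy of -16.7 kcal/mol between them add up to the barrier of 8.2 kcal/mol in electronic energy above the separated molecules at B3LYP-D3(BJ)/def2-SVP in the gas phase. One energy remains. The calculation gives a 19.5 kcal/mol barrier in electronic energy above the separated molecules at ωB97M-V/def2-TZVP//B3LYP-D3(BJ)/def2-SVP in the gas phase. The blind forecast of 14.0 kcal/mol for the barrier in electronic energy above the separated molecules at ωB97M-V/def2-TZVP//B3LYP-D3(BJ)/def2-SVP in the gas phase was 5.5 kcal/mol too low.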